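Student: In `O=[C:4]1CO[C@@H:1]1[CH3:3]>>O=[CH:4]CO[CH:1]=[CH2:3]`, which bonds change, and how high is the barrier of this step?

Tutor: C4-H3 has to be made, C3-H3 and C1-C4 have to be broken, and C3-C1 rises to a double bond. The bonds that change in this step: a carbon-hydrogen bond forms, a carbon-carbon bond breaks, a carbon-hydrogen bond breaks and a carbon-carbon single bond becomes a double bond; the members of its class, steps that start from one molecule, drawn from two public data sets and recomputed here, share this pattern. Of a structure only the changing bonds, and which of them have an atom in common, decide on membership; 10 non-hydrogen atoms is the largest member's size.

Now take the drawing of the reactant. It is a ketone built on a ring of four atoms. C1 and the carbonyl carbon C4 are joined directly, and on the other side of the ring a methylene carbon and the ring oxygen link them. C1 bears the ring oxygen, one hydrogen and the methyl carbon C3, and it is a stereocentre as drawn. H3 is one of the three hydrogens of that methyl group. H3, C3, C1 and C4 are therefore linked in an unbroken line of bonds. At the saddle point these reacting atoms form a ring of four atoms. The product is an open chain with an aldehyde at one end and a vinyl ether at the other. C4 is now the aldehyde carbon and bears the former H3, while C1 bears one hydrogen and C3 two, as the two carbons of the vinyl group. The product has no stereocentre.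

The two barriers told here count from the minimum at the reactant end of the path; in this class one molecule passes through the saddle point; all at B3LYP-D3(BJ)/def2-SVP in the gas phase, the geometries and harmonic frequencies too. At absolute zero the vibrations still hold energy, the zero-point energy; its change up to the saddle point corrects the electronic barrier. -3.1 kcal/mol: that is the correction of this step, whose barrier is 79.2 kcal/mol in electronic energy and 76.1 kcal/mol with zero-point energy. 270 of this class's steps give a median correction of -3.7 kcal/mol; their middle four fifths span -5.7 kcal/mol to -2.9 kcal/mol; the step told here lies inside that range. The rule to carry over: electronic barrier less 3.7 kcal/mol gives the barrier with zero-point energy, within 2.0 kcal/mol for at least four in five counted steps. 79.2 kcal/mol less 3.7 kcal/mol leaves 75.5 kcal/mol; computed: 76.1 kcal/mol; the gap, 0.6 kcal/mol, lies inside the margin.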